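`C/[N+:3]([CH2-:1])=[CH:2]/[C:9](C)=[O:6].CO[C:8]#[CH:4]>>CO[C:8]1=[CH:4][CH2:1][N:3](C)[C@H:2]1[C:9](C)=[O:6]`

`C/[N+:3]([CH2-:1])=[CH:2]/[C:9](C)=O.c1ccc([C:8]#[CH:4])nc1>>C[N:3]1[CH2:1][CH:4]=[C:8](c2ccccn2)[C@H:2]1[C:9](C)=O`

Read from left to right, both reactions drawn here are of one class: each is a 1,3-dipolar cycloaddition of an azomethine ylide to an alkyne.

One change separates the two: the group on C8 of the alkyne. The methoxy member carries a methoxy group there, bonded through its oxygen; the 2-pyridyl member carries a 2-pyridyl ring, bonded through the ring carbon next to the ring nitrogen. Everything else is shared. The ylide is the same molecule in both: a three-atom unit C1, N3, C2, with a methylene end at C1 that bears the drawn negative charge, and N3 bearing the drawn positive charge, a methyl group and a double bond to C2. C2 holds one hydrogen and an acetyl group, whose carbonyl carbon is C9. The alkyne is terminal in both: C4 holds a hydrogen, C8 holds the changed group. Two bonds form, the same two in both members: C2-C8 and C1-C4. Nothing breaks outright. C8-C4 is drawn triple in the alkyne and double in the product, and the carbon-nitrogen double bond of the ylide is drawn single there. The changed group sits directly on a reacting atom: C8 gains a bond to C2. Each product holds a five-membered ring with one nitrogen and one carbon-carbon double bond. The ring runs N3, C1, C4, C8, C2 and back to N3. N3 keeps its methyl group, C2 keeps its acetyl group and is a stereocentre, and C8 keeps the methoxy group in the methoxy member's product and the 2-pyridyl ring in the 2-pyridyl member's. Neither product carries a formal charge.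

Either member's barrier starts from the separated molecules; at 1.0 kcal/mol or less a gap counts as too close to call; no structure is optimised anew for either level: the geometries are those of B3LYP-D3(BJ)/def2-SVP; every barrier below is an electronic energy in the gas phase.

The methoxy member's barrier stands at 5.7 kcal/mol and the 2-pyridyl member's at 2.4 kcal/mol at M06-2X/def2-TZVP; the gap is 3.3 kcal/mol, and the lower barrier is the 2-pyridyl member's.

At ωB97M-V/def2-TZVP one finds a barrier of 4.9 kcal/mol for the methoxy member and of 2.3 kcal/mol for the 2-pyridyl member; between the two lies a gap of 2.6 kcal/mol, the 2-pyridyl member being the lower.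

The barriers move by -0.8 kcal/mol for the methoxy member and by -0.1 kcal/mol for the 2-pyridyl member between M06-2X/def2-TZVP and ωB97M-V/def2-TZVP; with its sign, as the 2-pyridyl member's barrier less the methoxy member's, the gap reads -3.3 kcal/mol and then -2.6 kcal/mol: a move of 0.7 kcal/mol.

Across 120 counted pairs of 121 reactions in this class, a barrier's move has a median size of 0.7 kcal/mol, a gap's move one of 0.2 kcal/mol, and eight of ten gaps move by no more than 0.3 kcal/mol; among the 74 pairs with a called gap at M06-2X/def2-TZVP the order is the same at ωB97M-V/def2-TZVP for 67, the other way round for none and too close to call for 7; this pair is among those counted.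

Where a further pair of the class comes in, the gap at M06-2X/def2-TZVP carries over to ωB97M-V/def2-TZVP as it is, within 0.3 kcal/mol in eight cases of ten; a barrier by itself moves by 0.7 kcal/mol in the median, at least twice as far as a gap (0.2 kcal/mol); these numbers are on the change of level alone, not on how true either level is.

Here the gap moves by 0.7 kcal/mol, which is beyond the allowance of 0.3 kcal/mol; the 2-pyridyl member has the lower barrier at M06-2X/def2-TZVP and at ωB97M-V/def2-TZVP alike: the order holds.

How often such an estimate holds was counted on some computed cases of the class; for further cases it may hold less often.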